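`CC(=O)O/[CH:9]=[CH:7]/[CH:8]=[CH2:2].O=C1NC(=O)[CH:3]=[CH:1]1`

The forecaster reasoned that the acetoxy group on C9 would make the two ends of the four-carbon chain unequal. The step is drawn as `CC(=O)O/[CH:9]=[CH:7]/[CH:8]=[CH2:2].O=C1NC(=O)[CH:3]=[CH:1]1>>CC(=O)O[C@H:9]1[CH:7]=[CH:8][CH2:2][C@@H:1]2C(=O)NC(=O)[C@H:3]12`. The step drawn here, read from left to right, is a Diels-Alder reaction. Partner A is `[CH2:2]=[CH:8]/[CH:7]=[CH:9]/OC(C)=O`, which bears C2, C7, C8 and C9, and partner B is `O=C1[CH:1]=[CH:3]C(=O)N1`, which bears C1 and C3. Read off the drawing, C2-C1 and C9-C3 form, C2-C8, C7-C9 and C1-C3 each drop to a single bond, and C8-C7 rises to a double bond. The path in question is the exo one.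

The forecaster thought of the acetoxy group as an oxygen donor. It reasoned, mistakenly, that C9 should carry the largest coefficient in the occupied frontier orbital; a donor on C9 in fact puts the larger coefficient on the far end of the chain, C2. From that mistaken premise it expected C9-C3 to be the shorter forming bond at the transition state, with C2-C1 the longer one. The forecaster judged that two flanking carbonyl groups would make partner B a good electron acceptor. It argued that the electronic demand should be well matched. It reasoned that joining two molecules should add an entropic cost to the free-energy barrier. The forecaster concluded that long forming bonds and moderate asynchrony would make the transition state central.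

So what has to be known? Does anything stop along the way from one side to the other? The path has a single stage. Then how long are the forming bonds at the saddle point? The optimised structure has a C2-C1 distance of 2.20 Å at the transition state. The forecast of 2.35 Å for C2-C1 was 0.15 Å too long, which counts as a hit. At the acetoxy end of the chain, the calculation has a C9-C3 distance of 2.36 Å. The forecast of 2.15 Å for C9-C3 was 0.21 Å too short. Set side by side, C2-C1 at the transition state, 2.20 Å, is shorter than C9-C3, 2.36 Å. The forecast that C9-C3 would be the shorter forming bond does not hold. And what lengths do these bonds reach once the ring has closed? The product end of the path has a C2-C1 distance of 1.55 Å at the product end of the path and a C9-C3 distance of 1.54 Å.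

Distance is one measure; how far have the changing bonds come in bonding? By bond order is meant the Wiberg bond order in the IAO basis, by charge the IAO charge, at B3LYP-D3(BJ)/def2-SVP. The saddle point carries a bond order of 0.37 for C2-C1 at the transition state and a bond order of 0.27 for C9-C3. Along the chain of partner A, the same structure has a bond order of 1.49 for C2-C8, a bond order of 1.46 for C7-C9 and a bond order of 1.38 for C8-C7. In partner B, the ring bond between the two reacting carbons shows a bond order of 1.45 for C1-C3. C2-C1 stands at 37% of its change in bond order, and C9-C3 stands at 28% of its change in bond order. The two forming bonds have made 33% of their change in bond order on average. The blind forecast that the transition state would be central does not hold: the saddle point is early.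

Which pair of frontier orbitals stands nearer in energy? The gap from the HOMO of partner B to the LUMO of partner A at B3LYP-D3(BJ)/def2-SVP, 6.5 eV, is larger than the gap from the HOMO of partner A to the LUMO of partner B at B3LYP-D3(BJ)/def2-SVP, 3.3 eV. And does charge cross between the two molecules at the saddle point? Partner A has given up 0.18 e of charge at the transition state, and partner B has taken up 0.18 e of charge at the transition state.

That leaves the energies, and a sceptic asks what they refer to. Unless the sentence names something else, read every energy as free energy (low modes after Grimme, 1 M) at ωB97M-V/def2-TZVP on geometries from B3LYP-D3(BJ)/def2-SVP in the gas phase and every barrier as measured from the separated molecules. How is the electronic climb made up? The 19.0 kcal/mol of electronic energy to distort partner A, the 8.7 kcal/mol of electronic energy to distort partner B and the electronic interaction energy of -22.5 kcal/mol between them add up to the barrier of 5.2 kcal/mol in electronic energy above the separated molecules at B3LYP-D3(BJ)/def2-SVP in the gas phase. Where does the path end? The two sides stand apart by a reaction energy of -30.2 kcal/mol between the separate, relaxed molecules of the two sides, in free energy (low modes after Grimme, 1 M) at ωB97M-V/def2-TZVP//B3LYP-D3(BJ)/def2-SVP in the gas phase. The last question is the barrier in free energy. The calculation arrives at a barrier of 26.6 kcal/mol above the separated molecules, in free energy (low modes after Grimme, 1 M) at ωB97M-V/def2-TZVP//B3LYP-D3(BJ)/def2-SVP in the gas phase. The blind forecast of 24.0 kcal/mol for the barrier in free energy (low modes after Grimme, 1 M) above the separated molecules at ωB97M-V/def2-TZVP//B3LYP-D3(BJ)/def2-SVP in the gas phase was 2.6 kcal/mol too low.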